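Which bonds have to be made and broken in `CO[C:3]1=[CH:1][C@H:9](c2cccnc2)[C:8]1=O>>CO[C:3](/[CH:1]=[CH:9]\c1cccnc1)=[C:8]=O`? The step drawn here, read from left to right, is an electrocyclic ring opening of a cyclobutenone to a vinylketene. One bond breaks, C8-C9, and it joins the carbonyl carbon C8 to the stereocentre C9 in the reactant `CO[C:3]1=[CH:1][C@H:9](c2cccnc2)[C:8]1=O`. No bond forms between two atoms that are unconnected on the reactant side: the other changes lie in bonds present on both sides of the step. C3-C1, the double bond of the reactant, drops to a single bond. C8-C3 rises to a double bond, and C1-C9 rises to a double bond as well. The reactant is a four-membered carbon ring that holds one ketone and one carbon-carbon double bond. The product `CO[C:3](=[C:8]=O)/[CH:1]=[CH:9]\c1cccnc1` is an open chain with no such ring, and its one remaining ring is the pyridine. In this chain C8 is the central carbon of the ketene unit, doubly bonded to its oxygen and to C3. The methoxy group stands on C3, next to C8, which is at one end of the reacting chain. At the other end, C9 bears the pyridine ring, attached at the position meta to the ring nitrogen. C9 has a defined configuration in the reactant; in the product it is a doubly bonded carbon and that stereocentre is gone. The product is drawn with C3 and the pyridine ring cis across C1-C9. Geometries, harmonic frequencies and energies are all computed at B3LYP-D3(BJ)/def2-SVP in the gas phase; the class is one in which one molecule becomes another; the two reaction energies told here are taken between the minima at the two ends of the path, as the product side's energy less the reactant side's; 298.15 K, every species an ideal gas at 1 atm. The electronic reaction energy of this step, 10.7 kcal/mol, becomes 9.5 kcal/mol in free energy: the correction amounts to -1.2 kcal/mol. The entropy term alone comes to -0.6 kcal/mol: as many molecules leave as entered, and what changes is mostly vibration; zero-point energy and thermal enthalpy make up the other -0.6 kcal/mol of the correction. Taking every class together, over 550 computed steps in which one molecule becomes another, none larger than 23 non-hydrogen atoms, +0.7 kcal/mol is the median correction, and from -1.8 kcal/mol to +3.6 kcal/mol lie four in five; a step of an unknown class can go by this: add 0.7 kcal/mol to its electronic reaction energy, give or take 2.9 kcal/mol. Counting this class alone, 127 steps give a median correction of -1.6 kcal/mol, four in five between -2.4 kcal/mol and -0.8 kcal/mol; this step's own correction lies inside that range. The class's rule gives a further step's reaction energy in free energy as its electronic reaction energy less 1.6 kcal/mol, give or take 0.8 kcal/mol, as far as that range reaches from the median; such a margin covers the correction alone and says nothing of how accurate either reaction energy is. On this step the coarser rule gives 11.4 kcal/mol against 9.5 kcal/mol computed: 1.9 kcal/mol apart, inside the coarser rule's margin of 2.9 kcal/mol. The class's rule on this step: 10.7 kcal/mol less 1.6 kcal/mol gives 9.1 kcal/mol, 0.4 kcal/mol from the computed 9.5 kcal/mol, inside the class's margin of 0.8 kcal/mol; here the class's rule comes nearer.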